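Student: Which bonds have to be made and broken in `Fc1ccc([C:8]2=[C:9](Cl)[C@H:4]3CC[C@@H:1]2[C:7]3=[O:3])cc1>>[O+:3]#[C-:7].Fc1ccc([C:8]2=[CH:1]CC[CH:4]=[C:9]2Cl)cc1`?

Tutor: C4-C7 and C1-C7 have to break, C4-C9 rises to a double bond, C8-C1 rises to a double bond, and C9-C8 drops to a single bond. The step drawn here, read from left to right, is a cheletropic loss of carbon monoxide from a cyclic ketone to a diene.

Take the reactant, `[O:3]=[C:7]1[C@H:1]2CC[C@@H:4]1[C:9](Cl)=[C:8]2c1ccc(F)cc1`, which is a bicyclic ketone. C1 and C4 are its two bridgeheads, each carrying one hydrogen, and three bridges join them. The shortest bridge is C7 alone, the carbonyl carbon, with O3 as its oxygen. The second bridge is a pair of methylene groups. The third is the alkene of C8 and C9: C8 is bonded to C1 and carries a fluorophenyl group, with the fluorine para to the ring carbon bonded to C8, and C9 is bonded to C4 and carries chlorine. C1, C8, C9, C4 and the two methylene carbons make up a six-membered ring, and C7 spans that ring from C1 to C4.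

C7 leaves with O3 as `[C-:7]#[O+:3]`, where C7-O3 is drawn as a triple bond, with a formal negative charge on C7 and a formal positive charge on O3. In the diene `Fc1ccc([C:8]2=[CH:1]CC[CH:4]=[C:9]2Cl)cc1`, the carbons C4, C9, C8 and C1 form a chain, with C9 and C8 at its inner positions and C4 and C1 at its ends, and the two methylene carbons link those ends.

Barriers are told in electronic energy, at B3LYP-D3(BJ)/def2-SVP; the zero of every barrier is the reactant at its lowest located minimum; no structure was relaxed in a solvent model: each such model acts on the gas-phase geometries as they are. From a conductor-like polarizable continuum model of acetonitrile to the SMD (solvation model based on density) continuum model of acetonitrile this step's barrier goes from 38.0 kcal/mol to 39.0 kcal/mol, a shift of +1.0 kcal/mol with the change of model. In the class as counted, 453 steps, eight of ten shifts lie from +1.0 kcal/mol to +2.1 kcal/mol, around a median of +1.3 kcal/mol; this step belongs to those counted and lies at the lower edge of that span. When a further step of the class is taken up, the barrier in the SMD model of acetonitrile is estimated as the one in the conductor-like model of acetonitrile plus 1.3 kcal/mol, the margin being 0.8 kcal/mol (so far does the span reach from its median); the margin takes up the spread of the shift: how near a continuum model comes to a real solvent is another matter; with 0.8 kcal/mol of margin on 1.3 kcal/mol, eight cases of ten share the sign of the shift, while its size runs from +1.0 kcal/mol to +2.1 kcal/mol. Taking this step as the case, 38.0 kcal/mol plus 1.3 kcal/mol is 39.3 kcal/mol; the calculation in the SMD model of acetonitrile gives 39.0 kcal/mol, a distance of 0.3 kcal/mol, inside the margin; the barrier in the conductor-like model of acetonitrile, left as it is, lies 1.0 kcal/mol from the value computed in the SMD model of acetonitrile.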